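Seeing `COCc1ccc([CH2:7][c:6]2[n:9][o:4][c:5](=O)[o:8]2)cc1>>COCc1ccc([CH2:7][N:9]=[C:6]=[O:8])cc1.O=[C:5]=[O:4]`, the forecaster thought first of carbon dioxide leaving as a very stable small molecule. The step drawn here, read from left to right, is a loss of carbon dioxide from a dioxazolone to an isocyanate (the Lossen type).

What has to be known before any estimate can start? The drawing supplies that much. The five-membered ring runs through C6, N9, O4, C5 and O8, and C5 carries one further oxygen outside the ring. C7 is a methylene carbon that joins C6 to a benzene ring, and that benzene ring bears a methoxymethyl group in the para position. In the product C7 stands on N9, so C7-N9 forms while C7-C6, N9-O4 and C5-O8 break. C6-O8 gains double-bond character in the isocyanate, and O4-C5 gains it in carbon dioxide.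

How high should the climb be? The forecaster judged that this stable product would drive the ring opening. It reasoned that C7 would be a good migrating group because the arene would spread the developing positive character. It thought the growing carbon-oxygen double bond on C6 would help the transition state. The forecaster argued that breaking a nitrogen-oxygen bond and a carbon-carbon bond in one transition state would cost reorganization. It concluded that this cost would set the barrier, offset only in part by the drive.

And what shape should the saddle point have? The forecaster reasoned that N9-O4 would be the weakest bond and should be the one stretched furthest. C7-C6 was thought to stay shorter. The forecaster concluded that the transition state would be central. It reasoned that breaking and making would stand in balance, and it assumed that the driving force would be offset by the several bonds to break.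

Now to the calculation, and to a plain question: is there one barrier to ask about, or several? The path has a single stage. The saddle point on that path has a single imaginary frequency of 419i cm-1.

What do the lengths there say? The weak ring bond comes first. The ring begins with N9-O4 at 1.41 Å at the reactant end of the path, and the optimised saddle point has N9-O4 at 1.93 Å at the transition state. The forecast of 2.05 Å for N9-O4 came out 0.12 Å too long, which counts as a hit.

The bond to the methylene carbon needs the same check. The path begins with C7-C6 at 1.49 Å at the reactant end of the path and arrives at C7-C6 at 1.58 Å at the transition state. The forecast of 1.95 Å for C7-C6 came out 0.37 Å too long.

Two bonds remain to be looked at. On the side of C5 the ring begins with C5-O8 at 1.39 Å at the reactant end of the path and arrives at C5-O8 at 2.15 Å at the transition state. The guess that N9-O4 would be stretched furthest does not hold, since C5-O8 is stretched further. On the side of nitrogen the saddle point has C7-N9 at 2.23 Å, and the path ends with C7-N9 at 1.45 Å at the product end of the path.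

Lengths describe positions of atoms, so a second measure is needed for the electrons. By bond order is meant the Wiberg bond order in the IAO basis, by charge the IAO charge, at B3LYP-D3(BJ)/def2-SVP. What of the two bonds that gain double-bond character? The saddle point has a bond order of 1.51 for C6-O8 at the transition state and a bond order of 1.68 for O4-C5.

Where does the charge go? The calculation has O8 with a charge of -0.30 e at the reactant end of the path and O8 with a charge of -0.48 e at the transition state. Beside these stand O4 with a charge of -0.22 e at the reactant end of the path and O4 with a charge of -0.30 e at the transition state.

Which bonds carry the motion across the saddle? Of the stretching of the four forming and breaking bonds in the imaginary mode, N9-O4 makes up 46%, and of the stretching of the four forming and breaking bonds in the imaginary mode, C5-O8 makes up 39%. The two bonds at C7 have their own entries: of the stretching of the four forming and breaking bonds in the imaginary mode, C7-N9 makes up 11%, and of the stretching of the four forming and breaking bonds in the imaginary mode, C7-C6 makes up 4%.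

How far has each bond come? N9-O4 has covered 65% of the way to its product bond order at the transition state, and C5-O8 has covered 81% of the way to its product bond order. On the migrating carbon, C7-C6 has covered 21% of the way to its product bond order, and C7-N9 has covered 12% of the way to its product bond order. On average the four forming and breaking bonds stand at 45% of their change in bond order. The calculation assigns a synchronicity of 0.58 at the transition state. The blind forecast that the transition state would be central holds: the transition state is central.

That leaves the energies, and an energy means little until its terms are stated. Unless something else is named, an energy here is a free energy (low modes after Grimme, 1 M) at ωB97M-V/def2-TZVP on geometries from B3LYP-D3(BJ)/def2-SVP in the gas phase, and a barrier is counted from the minimum at the reactant end of the path. The step as a whole comes with a -43.4 kcal/mol reaction energy in free energy (low modes after Grimme, 1 M) between the minima at the two ends of the path at ωB97M-V/def2-TZVP//B3LYP-D3(BJ)/def2-SVP in the gas phase.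

How high is the climb on the way there, and how much hangs on the choice of method? Keeping the structures of the saddle point and of the minima on both sides as B3LYP-D3(BJ)/def2-SVP gave them, the barrier in free energy (low modes after Grimme, 1 M) above the minimum at the reactant end of the path in the gas phase is 33.4 kcal/mol at B3LYP-D3(BJ)/def2-SVP, 33.0 kcal/mol at B3LYP-D3(BJ)/6-31G(d), 39.5 kcal/mol at PBE0-D3(BJ)/def2-TZVP, 41.5 kcal/mol at ωB97X-D/def2-SVP and 38.0 kcal/mol at ωB97M-V/def2-TZVP. The blind forecast of 31.0 kcal/mol for the barrier in free energy (low modes after Grimme, 1 M) above the minimum at the reactant end of the path at ωB97M-V/def2-TZVP//B3LYP-D3(BJ)/def2-SVP in the gas phase came out 7.0 kcal/mol too low.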